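`C[C:1](C)=[O+:6][O-:4].CC1([SH:3])CC1`

Student: How does this thiol add to the carbonyl oxide, and what does the climb cost?

Tutor: Let us begin with the bonds that have to be made and broken. C1-S3 forms, O4-H3 forms and S3-H3 breaks, while C1-O6 drops to a single bond. H3 passes from S3 to O4. Written out, the reaction is `C[C:1](C)=[O+:6][O-:4].CC1([SH:3])CC1>>CC1([S:3][C:1](C)(C)[O:6][OH:4])CC1`. The step drawn here, read from left to right, is an addition of the S-H bond of a single thiol molecule across a carbonyl oxide, computed in the gas phase.

Take the left side slowly. In the carbonyl oxide, C1 carries two methyl groups and a double bond to O6. O6 carries the positive charge and a single bond to O4, and O4 carries the negative charge. In the thiol, S3 holds H3 and stands on a carbon that also bears a methyl group and belongs to a three-membered ring. Now the right side. C1 has four single bonds: two to its methyl groups, one to S3 and one to O6. The chain runs on from O6 through O4 to H3, and both formal charges are gone.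

A convention for our walk along the path from the reactant end: the setting, unless another is named: electronic energy, B3LYP-D3(BJ)/def2-SVP, the gas phase, with a barrier measured from the complex of the two partners. For the bonds, charges are IAO charges and bond orders are Wiberg bond orders in the IAO basis. The path runs in one stage.

Where on the path does the transition state lie? The transition state comes at 29% of the stretch of the path in which the bonds change. The bonds to watch at that point are C1-S3, O4-H3 and S3-H3. Once 29% of the stretch of the path in which the bonds change lies behind, the electronic energy at B3LYP-D3(BJ)/def2-SVP in the gas phase has come to 4.4 kcal/mol above the complex of the two partners; C1-S3 measures 2.71 Å (bond order 0.23), O4-H3 measures 1.47 Å (0.26), S3-H3 measures 1.49 Å (0.70).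

How high is the barrier on the way for H3 from S3 to O4? The calculation finds a 4.4 kcal/mol barrier above the complex of the two partners, in electronic energy at B3LYP-D3(BJ)/def2-SVP in the gas phase. Beside it stands a 6.4 kcal/mol barrier above the complex of the two partners, in electronic energy at ωB97M-V/def2-TZVP//B3LYP-D3(BJ)/def2-SVP in the gas phase.

How far have the bonds come at the transition state? The three forming and breaking bonds have made 25% of their change in bond order at the transition state, on average: by that measure (under 40% early, over 60% late) it is early; where it lies on the way, in per cent of the stretch, is another measure. And which of the two bonds to H3 has come further there? O4-H3 and S3-H3 are about equally far along at the transition state.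

Do O4-H3 and S3-H3 change one after the other, or along with each other? Along the path O4-H3 and S3-H3 change together. At what point do those two reach the middle of their change? O4-H3 has made half of its change by 35% of the stretch of the path in which the bonds change, and S3-H3 has made half of its change by 35% of that stretch. And what of C1-S3? C1-S3 has made half of its change by 40% of that stretch.

Now turn to the same three bonds at the far side of the stretch, with C1-S3 in view once more. Once 99% of the stretch of the path in which the bonds change lies behind, the electronic energy at B3LYP-D3(BJ)/def2-SVP in the gas phase has come to 22.9 kcal/mol below the complex of the two partners; C1-S3 measures 2.02 Å (bond order 0.85), O4-H3 measures 0.99 Å (0.78), S3-H3 measures 2.21 Å (0.10).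

At 99% of that stretch the path is not yet at its end: the energy there lies 6.9 kcal/mol above the minimum at the product end of the path. Across the step as a whole, the calculation gives a reaction energy of -29.8 kcal/mol between the minima at the two ends of the path, in electronic energy at B3LYP-D3(BJ)/def2-SVP in the gas phase.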